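`Fc1ccccc1[C@@H:4]1[CH2:9][C:3](c2ccccc2)=[N:8]1`

The bonds to read are C9-C4, C9-C3, N8-C4 and C3-N8, and the reaction as drawn holds all four: `Fc1ccccc1[C@@H:4]1[CH2:9][C:3](c2ccccc2)=[N:8]1>>Fc1ccccc1/[CH:4]=[N:8]/[C:3](c1ccccc1)=[CH2:9]`. The step drawn here, read from left to right, is a four-electron ring opening of a 1-azetine.

The left-hand structure, `Fc1ccccc1[C@@H:4]1[CH2:9][C:3](c2ccccc2)=[N:8]1`, is a four-membered ring of three carbons and one nitrogen, with one carbon-nitrogen double bond in it. Going round that ring by labels, C4 is bonded to C9, C9 to C3, C3 to N8, and N8 to C4. The right-hand structure, `[CH2:9]=[C:3](/[N:8]=[CH:4]/c1ccccc1F)c1ccccc1`, holds the same atoms as an open chain in the order C4, N8, C3, C9.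

C9-C4 breaks. That is the one bond lost outright in this step, and no new link between two atoms appears: the other three bonds on the list join atoms that are bonded on both sides of the arrow. C9-C3 rises to a double bond, and C9 is then the methylene end of the chain. N8-C4 rises to a double bond, and C4 is then an imine carbon. C3-N8 drops to a single bond. Counting double bonds among these four atoms, the reactant has one, between C3 and N8, and the product has two, between C4 and N8 and between C3 and C9.

Now the groups on these atoms. C4 carries a hydrogen and an ortho-fluorophenyl group, a phenyl group with its fluorine on the ring carbon next to the point of attachment. C4 is the stereocentre of the reactant as drawn, and the drawn product has none. C3 carries a plain phenyl group on both sides of the arrow. C9 carries two hydrogens and no other group, in the reactant and in the product. N8 carries no substituent: its only neighbours are C3 and C4. So the two aryl groups sit on the two carbons joined to N8, and C9, the carbon that loses its bond to C4, is the one without an aryl group.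

Energies are electronic, at B3LYP-D3(BJ)/def2-SVP in the gas phase, counted from the minimum at the reactant end of the path; how far a bond has come means the share made of its change in Wiberg bond order between the path's two ends. 27.8 kcal/mol up to the saddle point, -6.7 kcal/mol from end to end of the path. The saddle point has C9-C4 at 2.11 Å (bond order 0.55). At the saddle point the breaking bond has come 46% of its way; its class, 284 steps computed alike, has a median of 46%, with eight of ten from 44% to 50%: this step lies inside that span. Up to a reaction energy of -6.2 kcal/mol, their median, these steps make up the more downhill half, with saddle points at a median of 45%; the other half at 47%: in this class the bonds have come less far at the saddle points of the more downhill steps; this step is of the more downhill half. Over 87 classes computed alike the classes' saddle points lie at a median of 27% in the most downhill third of the classes, by their median reaction energies (-107.9 kcal/mol to -31.5 kcal/mol), of 39% in the middle third and of 51% in the third at the uphill end (-9.5 kcal/mol to +39.7 kcal/mol); this step's class, at -6.2 kcal/mol, stands in the last third; for related steps textbooks know this direction, the more downhill the earlier the saddle point, as the Hammond postulate. On a next step of this step's class allow for 4 points to either side of the class's median: eight of ten or more of its steps lie within that; less far the more downhill that next step is.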